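What has to be known before anything else is what stands on the page: `CC[c:10]1[n:8][n:6][cH:4][n:1][n:11]1.C[C:9](C)=[CH:5]CC#N>>CC[C@@:10]12[N:8]=[N:6][C@@H:4]([N:1]=[N:11]1)[C:9](C)(C)[C@@H:5]2CC#N`.

The forecaster's first thought was that the nitrogen-rich ring would act as the electron-poor component and would react through its two carbons. The step drawn here, read from left to right, is a Diels-Alder reaction of an azine with an alkene or allene. Partner A is `CC[c:10]1[n:8][n:6][cH:4][n:1][n:11]1`, which bears N1, C4, N6, N8, C10 and N11, and partner B is `C[C:9](C)=[CH:5]CC#N`, which bears C5 and C9.

What can be read off the drawing without any calculation? The ring has six atoms, four of them nitrogen. C10 carries the ethyl group and C4 carries a hydrogen. C9 carries two methyl groups, and C5 carries a hydrogen and the cyanomethyl chain. Two bonds form, C10-C5 and C4-C9. In the drawn product, C5-C9 drops to a single bond, as do C10-N8, C10-N11, N1-C4 and N6-C4, while N8-N6 and N11-N1 rise to double bonds.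

How should the two new bonds share the work at the saddle point? The forecaster reasoned that the two methyl groups on C9 would polarise the occupied orbital of the alkene toward C5. It reasoned that C5 should be the better nucleophilic end, and that the bond from it should be well advanced. The bond to C9 was expected to trail, because C9 would have to approach the ring past its two methyl groups. The forecaster concluded that C10-C5 would be the shorter of the two and that C4-C9 would be noticeably longer.

How high should the climb be? The forecaster judged that the trisubstituted alkene would be a reasonable donor, but that the cyano group would withdraw slightly. It reasoned that the ring would have no strongly withdrawing substituent to help it, since it would carry only an alkyl group. Where on the path should the saddle point lie? The forecaster inferred an early position, because the step should be strongly exothermic and the forming bonds should still be long.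

Each of these questions now needs its number, and the distances come first. The optimised structure has a C10-C5 distance of 2.14 Å at the transition state; the forecast of 2.15 Å for C10-C5 is 0.01 Å longer than the calculated value and counts as a hit. For the other new bond the same structure has a C4-C9 distance of 2.14 Å. The forecast of 2.45 Å for C4-C9 is 0.31 Å longer than the calculated value. To judge what such distances mean, the finished bonds are needed as well: the adduct has a C10-C5 distance of 1.57 Å at the product end of the path and a C4-C9 distance of 1.57 Å.

What do the separate partners offer each other? Their frontier orbitals include the HOMO of partner B at -7.1 eV at B3LYP-D3(BJ)/def2-SVP and the LUMO of partner A at -3.0 eV at B3LYP-D3(BJ)/def2-SVP. The opposite pairing involves the HOMO of partner A at -6.5 eV at B3LYP-D3(BJ)/def2-SVP and the LUMO of partner B at -0.1 eV at B3LYP-D3(BJ)/def2-SVP. The gap from the HOMO of partner B to the LUMO of partner A at B3LYP-D3(BJ)/def2-SVP, 4.1 eV, is smaller than the gap from the HOMO of partner A to the LUMO of partner B at B3LYP-D3(BJ)/def2-SVP, 6.4 eV. Does charge pass between the partners on the way up? For that a definition is needed: the bond orders are of Wiberg's kind, in the IAO basis and the charges are IAO charges, at B3LYP-D3(BJ)/def2-SVP. Partner B has given up 0.16 e of charge at the transition state, and partner A has taken up 0.16 e of charge at the transition state.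

What does the climb cost? The level is ωB97M-V/def2-TZVP//B3LYP-D3(BJ)/def2-SVP in the gas phase, the energies are given in electronic energy and a barrier is counted from the complex of the two partners, unless something else is named. The calculation gives a 21.1 kcal/mol barrier at ωB97M-V/def2-TZVP//B3LYP-D3(BJ)/def2-SVP in the gas phase, in electronic energy, above the complex of the two partners. The blind forecast of 22.0 kcal/mol for the barrier in electronic energy above the complex of the two partners at ωB97M-V/def2-TZVP//B3LYP-D3(BJ)/def2-SVP in the gas phase lies 0.9 kcal/mol over the calculated value and counts as a hit. And what waits at the far end of the path? Next comes a -16.6 kcal/mol reaction energy at ωB97M-V/def2-TZVP//B3LYP-D3(BJ)/def2-SVP in the gas phase, in electronic energy, between the minima at the two ends of the path.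

One question remains: how far has the bonding changed at the saddle point? The new bonds show a bond order of 0.40 for C10-C5 at the transition state and a bond order of 0.37 for C4-C9. The links between the nitrogens show a bond order of 1.62 for N11-N1 and a bond order of 1.61 for N8-N6. The old double bond of partner B shows a bond order of 1.39 for C5-C9. Along the path C10-C5 and C4-C9 change together, and the path has a single stage. C10-C5 and C4-C9 are about equally far along at the transition state. C10-C5 stands at 43% of its change in bond order at the transition state, and C4-C9 stands at 40% of its change in bond order. On average the two forming bonds stand at 42% of their change in bond order. The blind forecast that the transition state would be early does not hold: the saddle point is central.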